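Made and broken in `C[Se@@:6]([CH2:9][C:3](c1ccncc1)=[CH2:8])=[O:7]>>C[Se:6][O:7][CH2:8][C:3](c1ccncc1)=[CH2:9]`: C8-O7 forms and C9-Se6 breaks. As drawn, from left to right, this step is a [2,3]-sigmatropic rearrangement of an allylic sulfoxide or selenoxide (the Mislow-Evans type). The reactant is a selenoxide. Se6 is a stereocentre as drawn, bonded to a methyl group, to O7 by a double bond, and to the methylene carbon C9. C9 hangs on C3, and C3 carries a pyridine ring through the ring carbon opposite the ring nitrogen, plus the terminal methylene C8 by a double bond. In the product, Se6 has two single bonds, one to the methyl group and one to O7, and no stereocentre is drawn there. O7 bonds to C8, a methylene carbon singly bonded to C3. Across the three-carbon unit, C3-C9 rises to a double bond and C8-C3 drops to a single bond. Se6-O7 drops to a single bond as well. Neither structure carries a formal charge as drawn. At the saddle point the reacting atoms Se6, O7, C8, C3 and C9 form a ring of five atoms. No structure was relaxed in a solvent model: each such model acts on the gas-phase geometries as they are; all barriers rest on electronic energies from B3LYP-D3(BJ)/def2-SVP; every barrier is taken from the reactant at its lowest located minimum. The barrier of this step is 10.0 kcal/mol in the gas phase, 11.0 kcal/mol in a conductor-like polarizable continuum model of toluene: the change of medium shifts the barrier by +1.0 kcal/mol. Among the steps counted for the class, 157 in all, the median shift of the barrier is +1.5 kcal/mol; eight of ten lie between +1.0 kcal/mol and +1.8 kcal/mol; this step, itself counted, lies at the lower edge of that span. Turning to a further step of this class, the estimate of the barrier in the conductor-like model of toluene is the value in the gas phase plus 1.5 kcal/mol, in most cases within 0.5 kcal/mol, the farthest that the span runs from its median; that margin is on the change of medium alone. This step's barrier by the rule is 10.0 kcal/mol plus 1.5 kcal/mol, which is 11.5 kcal/mol, and the calculation in the conductor-like model of toluene has 11.0 kcal/mol, and that leaves 0.5 kcal/mol, inside the margin; the barrier in the gas phase, left as it is, lies 1.0 kcal/mol from the value computed in the conductor-like model of toluene.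

How often such an estimate holds was counted on some computed cases of the class; for further cases it may hold less often.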